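I start with what the drawing gives me. One partner is `C/[N+:5]([CH2-:8])=[CH:1]/c1ccc(F)cc1`: C1 carries the fluorophenyl ring and one hydrogen, C8 is a bare methylene end, and N5 between them carries a methyl group. The other partner is `Br[C:9]#[CH:3]`: C9 carries bromine and C3 carries hydrogen. Each end of the first molecule has to find one alkyne carbon. That leaves two ways to close a ring, and I write both down.

The substituted carbon at substituted carbon path is `C/[N+:5]([CH2-:8])=[CH:1]/c1ccc(F)cc1.Br[C:9]#[CH:3]>>C[N:5]1[CH2:8][CH:3]=[C:9](Br)[C@H:1]1c1ccc(F)cc1`. Here C1-C9 forms and C8-C3 forms. Bromine ends up on the ring carbon next to C1.

The substituted carbon at unsubstituted carbon path is `C/[N+:5]([CH2-:8])=[CH:1]/c1ccc(F)cc1.Br[C:9]#[CH:3]>>C[N:5]1[CH2:8][C:9](Br)=[CH:3][C@@H:1]1c1ccc(F)cc1`. Here C1-C3 forms and C8-C9 forms. Bromine ends up on the ring carbon next to C8.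

Both products are five-membered rings with N5 in the ring, and each keeps a double bond between C3 and C9. The same bonds change in kind, and only the pairing differs. So the question is one of orientation, and I commit to comparing the pairings.

The forecaster reasoned that the ylide would be the electron-rich partner. The forecaster thought that the aryl group would draw charge away from C1 and leave C8 as the more nucleophilic end. The forecaster argued, mistakenly, that donation from bromine would push the empty orbital toward C3; such donation pushes the filled π orbital toward C3 and the empty one toward C9. The forecaster expected that C8 would pair with C3, and that this would force C1 onto C9. The forecaster judged that contact between the aryl group and bromine would cost something. The forecaster expected that the substituted carbon at substituted carbon path would have the lower barrier.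

Energies are given in electronic energy at ωB97M-V/def2-TZVP//B3LYP-D3(BJ)/def2-SVP in the gas phase, unless something else is named, and a barrier is counted from the separated molecules.

On the two barriers, the blind forecast that the substituted carbon at substituted carbon path would have the lower barrier does not hold: the barrier in electronic energy above the separated molecules at ωB97M-V/def2-TZVP//B3LYP-D3(BJ)/def2-SVP in the gas phase on the substituted carbon at substituted carbon path, 0.4 kcal/mol, and that on the substituted carbon at unsubstituted carbon path, 0.5 kcal/mol, are about the same.

I want that pair as one figure: the barrier in electronic energy above the separated molecules at ωB97M-V/def2-TZVP//B3LYP-D3(BJ)/def2-SVP in the gas phase of the substituted carbon at unsubstituted carbon path and that of the substituted carbon at substituted carbon path lie 0.1 kcal/mol apart, which counts as about the same.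

The substituted carbon at substituted carbon path and the substituted carbon at unsubstituted carbon path lie too close to name a winner.

Now I go to the transition states. In each of them the reacting atoms form a ring of five atoms. By bond order is meant the Wiberg bond order in the IAO basis, at B3LYP-D3(BJ)/def2-SVP.

I take the substituted carbon at substituted carbon path now: C1-C9 has made 15% of its change in bond order at the transition state of the substituted carbon at substituted carbon path, and C8-C3 has made 18% of its change in bond order. C8-C3 and C1-C9 are about equally far along at the transition state of the substituted carbon at substituted carbon path.

Then I turn to the substituted carbon at unsubstituted carbon path: C1-C3 has made 14% of its change in bond order at the transition state of the substituted carbon at unsubstituted carbon path, and C8-C9 has made 19% of its change in bond order. At the transition state of the substituted carbon at unsubstituted carbon path, C8-C9 and C1-C3 are about equally far along.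

Where do the two saddle points stand on their paths? The transition state is early in both paths.

I set the two paths side by side: the mean share of their change in bond order that the two forming bonds have made at the transition state of the substituted carbon at substituted carbon path, 16%, and that at the transition state of the substituted carbon at unsubstituted carbon path, 17%, are about the same.

How evenly do the two forming bonds share the work? The synchronicity at the transition state of the substituted carbon at unsubstituted carbon path, 0.87, is smaller than that at the transition state of the substituted carbon at substituted carbon path, 0.93.

Now I look at the far end, the two rings. The reaction energy in electronic energy between the separate, relaxed molecules of the two sides at ωB97M-V/def2-TZVP//B3LYP-D3(BJ)/def2-SVP in the gas phase on the substituted carbon at substituted carbon path, -93.6 kcal/mol, and that on the substituted carbon at unsubstituted carbon path, -93.1 kcal/mol, are about the same.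

One further pair of barriers remains, and I close with it: the barrier in electronic energy above the separated molecules at B3LYP-D3(BJ)/def2-SVP in the gas phase on the substituted carbon at substituted carbon path, -2.0 kcal/mol, and that on the substituted carbon at unsubstituted carbon path, -1.6 kcal/mol, are about the same.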